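What does the step `N#C[C:8]#[N+:2][O-:9].O=C[C:1](F)=[CH2:4]>>N#C[C:8]1=[N:2][O:9][C@:1](F)(C=O)[CH2:4]1` do to its atoms, and what barrier does the calculation give it?

A cyano group sits on C8, the carbon of the nitrile oxide `N#C[C:8]#[N+:2][O-:9]`. From C8 a triple bond runs to N2, which bears a formal positive charge, and N2 is joined to O9, which bears a formal negative charge. In the alkene `[CH2:4]=[C:1](F)C=O`, C1 carries a fluorine atom and a formyl group and has no hydrogen, while C4 is a methylene end with two hydrogens. The carbon of the formyl group is bonded directly to C1, and the carbon of the cyano group is bonded directly to C8. The step drawn here, read from left to right, is a 1,3-dipolar cycloaddition of a nitrile oxide to an alkene.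

Two bonds form in this step. C8-C4 is new and joins the carbon of the nitrile oxide to the methylene end. O9-C1 is new and joins the oxygen to the carbon that bears the fluorine atom. C8-N2 drops to a double bond. C4-C1 drops to a single bond. The cyano group and the formyl group keep all their bonds as drawn. At the saddle point the reacting atoms form a ring of five atoms, and the carbonyl of the formyl group lies s-cis to the reacting double bond C4-C1.

The product `N#C[C:8]1=[N:2][O:9][C@:1](F)(C=O)[CH2:4]1` has a new five-membered ring of C8, N2, O9, C1 and C4. In it C8 bears the cyano group, and C1 bears the fluorine atom and the formyl group beside its two ring bonds, which makes C1 the stereocentre drawn. N2 and O9 carry no formal charge.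

The geometries come from B3LYP-D3(BJ)/def2-SVP; the barriers, electronic energies in the gas phase, count from the separated molecules. At M06-2X/def2-TZVP this step's barrier is 14.3 kcal/mol, at ωB97M-V/def2-TZVP 11.6 kcal/mol: a move by -2.7 kcal/mol. Among the 1,453 steps of its class computed alike the median move is -3.1 kcal/mol; between -3.7 kcal/mol and -2.2 kcal/mol lie eight of ten: this step lies inside that span. The barrier at M06-2X/def2-TZVP with the class's median added came within 0.9 kcal/mol of the barrier at ωB97M-V/def2-TZVP in eight of ten or more of these steps: allow for as much on a next step of the class. On this step itself 14.3 kcal/mol with the median added gives 11.2 kcal/mol, 0.4 kcal/mol from the 11.6 kcal/mol at ωB97M-V/def2-TZVP: within that allowance.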